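Which bonds change in the step `[H]/N=[C:9](\N)[CH2:3][CH2:7][C:6](C)=O>>[CH2:7]=[CH2:3].[H]/N=[C:9](\N)[C:6](C)=O`, and how high is its barrier?

As drawn, the reacting atoms are a run of four carbons, C9, C3, C7 and C6, in that order. C9 is the carbon of an amidine group: it bears a doubly bonded imine nitrogen, which carries one hydrogen, and a singly bonded amino nitrogen. C6 is a ketone carbon: it bears a doubly bonded oxygen and a methyl group. C3 and C7 are the two methylene groups between these ends, each with two hydrogens and two carbon neighbours. The molecule has no ring and no formal charge. The step takes this one open-chain molecule to two molecules. Its class: steps of two public data sets, computed anew, in which bonds between the same elements form, break and change their order in the same pattern.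

Four bonds change, all of them between carbons of that run. Two bonds break, C3-C9 and C7-C6. C3-C7 rises to a double bond. The new bond is C9-C6. As drawn, no hydrogen moves from one atom to another, and the carbon-nitrogen bonds at C9 and the carbon-oxygen double bond at C6 stand alike on both sides of the reaction. At the saddle point the reacting atoms C3, C7, C6 and C9 form a ring of four atoms. The products are ethene, `[CH2:7]=[CH2:3]`, whose two carbons are C3 and C7, and `[H]/N=[C:9](\N)[C:6](C)=O`, in which C9 now bears C6 in place of C3, and C6 now bears C9 in place of C7, so that the amidine carbon and the ketone carbon stand directly bonded.

Geometries from B3LYP-D3(BJ)/def2-SVP; on them electronic energies in the gas phase, barriers from the minimum at the reactant end of the path. This step's barrier reads 92.2 kcal/mol at B3LYP/def2-SVP and 90.3 kcal/mol at B3LYP-D3(BJ)/def2-SVP, a move by -1.9 kcal/mol. Over 413 steps of the class, computed alike, that change has a median of -0.5 kcal/mol; its middle eight tenths run from -1.3 kcal/mol to +0.1 kcal/mol: this step lies under the lower end of that span. The class's median move, -0.5 kcal/mol, is small: what counts on a next step of this class computed alike is the allowance: the barrier at B3LYP/def2-SVP with the median added came within 0.8 kcal/mol of the barrier at B3LYP-D3(BJ)/def2-SVP in eight of ten or more of these steps. For this step the sum did not come within the allowance: 91.7 kcal/mol, 1.4 kcal/mol from its barrier at B3LYP-D3(BJ)/def2-SVP; without the median added the miss is 1.9 kcal/mol; this step is itself among the 413 steps counted.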